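Which bonds change, and between which labelled atoms, in the reaction `N#Cc1ccc([C@H:8]2[CH:7]=[CH:4][O:6]2)cc1>>N#Cc1ccc(/[CH:8]=[CH:7]/[CH:4]=[O:6])cc1`?

C8 carries a benzene ring, and that ring bears a cyano group para to C8. C8 also carries one hydrogen and is drawn as a stereocentre. Its two other neighbours are O6 and C7, both of them ring atoms. C7 and C4 each carry one hydrogen and no other group. O6 carries no substituent: it is an ether oxygen joined to C4 and to C8. These four atoms, O6, C4, C7 and C8, make up a four-membered ring, and the ring holds one double bond, between C4 and C7. C4 is therefore an alkene carbon that bears the oxygen, and C8 is the saturated ring carbon that bears the benzene ring.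

The step drawn here, read from left to right, is a four-electron ring opening of a 2H-oxete.

One bond breaks: O6-C8, the ring bond between the oxygen and the carbon that bears the benzene ring. No new link appears between atoms that were apart, and the four atoms remain joined as a chain running from C8 through C7 and C4 to O6. Along that chain, O6-C4 rises to a double bond, C4-C7 drops to a single bond and C7-C8 rises to a double bond. The benzene ring, its cyano group and the hydrogens on C4, C7 and C8 stay as drawn. The product `N#Cc1ccc(/[CH:8]=[CH:7]/[CH:4]=[O:6])cc1` ends in an aldehyde at C4, with O6 as its carbonyl oxygen, and C8 is now an alkene carbon bearing the benzene ring and one hydrogen, with the benzene ring and C4 drawn trans across C7-C8.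

In this class one molecule passes through the saddle point; level, geometries and harmonic frequencies: B3LYP-D3(BJ)/def2-SVP, gas phase; both barriers count from the reactant at its lowest located minimum. Zero-point energy is what a molecule's vibrations keep at absolute zero; a barrier takes in its change from starting point to saddle point. This reaction's barrier: 18.1 kcal/mol in electronic energy, 16.8 kcal/mol with zero-point energy; the correction is -1.3 kcal/mol. Four in five of 212 counted reactions of the class show a correction from -2.0 kcal/mol to -1.3 kcal/mol, median -1.8 kcal/mol. A margin of 0.5 kcal/mol around the electronic barrier less 1.8 kcal/mol took in at least four in five of these reactions: keep it for a further reaction. Here: 16.3 kcal/mol with the median correction, 16.8 kcal/mol by the calculation: 0.5 kcal/mol apart, inside the margin.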